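A: The forecaster could see the structures and the bonds that change, and it saw no number of the calculation. Here is the step as drawn: `n1cc(ccc1N1CCC(C)(CC1)[N:6](CC(N1[C@@H](CC[C@@H]1C#C)C#N)=O)CCC[CH2:3][Br:4])C#N>>C([C@@H]1CC[C@H](C#C)N1C(C[N+:6]1(C2(C)CCN(c3ccc(C#N)cn3)CC2)CCC[CH2:3]1)=O)#N.[Br-:4]`.

B: What can anyone read off that?

A: N6 carries a four-carbon chain, and C3 at its far tip bears Br4. N6-C3 forms and C3-Br4 breaks. The product holds a five-membered ring with a positively charged nitrogen, beside a bromide anion. What happens here is a displacement of bromide by an amine of the same chain, which closes a ring.

B: How did the forecaster reason toward a barrier?

A: The forecaster reasoned that a neutral amine and a neutral alkyl halide would give a cation and an anion in the gas phase. It expected that separation of charge to raise the barrier.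

B: Did anything pull the other way?

A: The forecaster reasoned that C3 as a primary carbon would favour backside attack. It expected the closure of a small ring to cost little, and it judged bromide a good leaving group. It expected the amide and cyano dipoles to offer the leaving bromide some help.

B: And against that?

A: It argued that the tertiary alkyl group on N6 would have to be pressed closer in the quaternary nitrogen. The forecaster thought the neighbouring amide carbonyl group would slightly weaken N6 as a nucleophile. The forecaster concluded with a single figure for the barrier.

B: And the geometry?

A: The forecaster reasoned that charge separation in the gas phase would demand a strong stretch of C3-Br4 beyond its normal length. It expected N6-C3 to be fairly advanced and clearly above its final length. It thought the group on N6 would keep N6-C3 from getting any shorter.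

B: What does the calculation say?

A: Both geometries and energies were taken from a neural network potential, OrbMol v2. Gas-phase electronic energy is meant, measured from the path's first minimum. This ring closure has a 32.3 kcal/mol barrier. The blind forecast of 27.0 kcal/mol for the barrier proved 5.3 kcal/mol too low. The barrier belongs to a single starting conformer.

B: And the products?

A: On the product side comes a 16.3 kcal/mol reaction energy, between the path's two minima, where the products remain together as an ion pair.

B: And the saddle point itself?

A: GFN2-xTB gave the bond orders, of Wiberg's kind. The saddle point shows a bond order of 0.38 for N6-C3 at the saddle point and a bond order of 0.49 for C3-Br4. The computed distance for the bond that forms is N6-C3 at 1.98 Å at the saddle point, against N6-C3 at 1.54 Å at the path's product end. The blind guess of 2.05 Å for N6-C3 at the saddle ended up 0.07 Å too long.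

B: And the bond that breaks?

A: The optimised reactant has C3-Br4 measuring 1.95 Å at the path's start, and the saddle point has C3-Br4 at 2.61 Å in the transition structure. The guess of 2.60 Å for C3-Br4 ended up 0.01 Å too short. The potential mimics ωB97M-V in def2-TZVPD. The reaction energy is uphill only because nothing solvates the ions in the gas phase: in a polar solvent such a ring closure runs downhill, to the ammonium salt.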